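Take `[CH:9]#[N+:2][CH2-:8]` and `C/[CH:4]=[CH:1]\C=O`: which end of the first molecule joins which end of the second?

Look at the first molecule. C9 carries one hydrogen and a triple bond to N2. N2 bears the formal positive charge, and C8, a methylene end, bears the formal negative one. In the second molecule, C1 and C4 share the double bond. C1 carries the carbonyl group and C4 the methyl group. Both carbon ends of the first molecule need a partner, so you have two ways round.

Path 2 is drawn as `[CH:9]#[N+:2][CH2-:8].C/[CH:4]=[CH:1]\C=O>>C[C@@H:4]1[CH2:8][N:2]=[CH:9][C@@H:1]1C=O`. Here C9-C1 and C8-C4 form. Path 1 swaps the pairs, as `[CH:9]#[N+:2][CH2-:8].C/[CH:4]=[CH:1]\C=O>>C[C@H:4]1[CH:9]=[N:2][CH2:8][C@H:1]1C=O`, and now C9-C4 and C8-C1 form. On either path C1-C4 drops to a single bond, and N2-C9 drops from a triple to a double bond. What do you end up with? Path 2 gives `C[C@@H]1CN=C[C@@H]1C=O` and path 1 gives `C[C@H]1C=NC[C@H]1C=O`, each a ring of five atoms.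

Three questions are open for you now. How far apart do the reacting carbons stand at each transition state? How high is each barrier? And what differs between the two transition states?

Start with path 2. Which of its two new contacts is the shorter? C8-C4 at the transition state of path 2, 2.38 Å, is shorter than C9-C1, 2.51 Å. And on path 1? C8-C1 at the transition state of path 1, 2.65 Å, is longer than C9-C4, 2.29 Å. In each of these two structures, the carbonyl group is s-trans to the reacting C1-C4 double bond.

Before you go further, one note on terms: charges are IAO charges and bond orders are Wiberg bond orders in the IAO basis, at B3LYP-D3(BJ)/def2-SVP. Where do the two transition states stand along their paths? In the calculation, the transition state is early in both paths.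

Now for the energies. The setting, unless another is named: electronic energy, ωB97M-V/def2-TZVP//B3LYP-D3(BJ)/def2-SVP, the gas phase, with a barrier measured from the separated molecules. How high are the two barriers? Going from path 2 to path 1 lowers the barrier in electronic energy above the separated molecules at ωB97M-V/def2-TZVP//B3LYP-D3(BJ)/def2-SVP in the gas phase by 2.0 kcal/mol, from 4.2 kcal/mol to 2.2 kcal/mol. On these barriers, path 1 is favoured over path 2, of the paths computed.

Do the two products differ in energy? The reaction energy in electronic energy between the separate, relaxed molecules of the two sides at ωB97M-V/def2-TZVP//B3LYP-D3(BJ)/def2-SVP in the gas phase on path 2, -72.9 kcal/mol, and that on path 1, -73.6 kcal/mol, are about the same.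

What about the charges at the two transition states? Begin with the two carbon ends of the first molecule. The charge on C9 at the transition state of path 2, -0.08 e, and that at the transition state of path 1, -0.10 e, are about the same. At the methylene end, the charge on C8 at the transition state of path 2, -0.23 e, is more negative than that at the transition state of path 1, -0.20 e.

Then turn to the carbons of the double bond. Path 2 shows -0.20 e on C1 at the transition state of path 2 and -0.12 e on C4. Path 1 shows -0.24 e on C1 at the transition state of path 1 and -0.08 e on C4.

Finally, what do you see at the level used for the geometries? The barrier in electronic energy above the separated molecules at B3LYP-D3(BJ)/def2-SVP in the gas phase on path 1, 0.7 kcal/mol, is lower than that on path 2, 2.8 kcal/mol.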